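In `N#CCC[CH2:3][C:9](=O)[CH:6]=[N+:7]=[N-:2]>>N#CCC[CH2:3][CH:6]=[C:9]=O.[N:7]#[N:2]`, the bond to be made is C3-C6, and the bonds to be broken are C3-C9 and C6-N7. As drawn, from left to right, this step is a Wolff rearrangement. The reactant is an open chain with a cyano group at one end. Three methylene carbons link that group to the carbonyl carbon C9, and C3 is the methylene carbon bonded to C9. Besides C3, C9 carries the carbonyl oxygen and C6. C6 bears one hydrogen and the diazo group, in which N7 has a formal positive charge and the terminal N2 a formal negative charge. The product side holds two molecules. One is a ketene, with the cyano-bearing chain attached through C3 to C6. In this molecule C6 bears C3 and one hydrogen, and C9-C6 rises to a double bond. C9 has two double bonds, one to C6 and one to the oxygen, and carries no other atom. The second product is dinitrogen, built from N7 and N2. The N7-N2 bond, drawn double in the reactant, is a triple bond here, and neither nitrogen has a formal charge.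

The geometries come from B3LYP-D3(BJ)/def2-SVP and stay the same at both levels; the energies are electronic, in the gas phase; a reaction energy is the difference between the separate, relaxed molecules of the two sides. This step's reaction energy is -29.2 kcal/mol at M06-2X/def2-TZVP and -30.6 kcal/mol at ωB97M-V/def2-TZVP: a shift of -1.4 kcal/mol. For this class (110 counted steps), the shift has a median of -1.4 kcal/mol, eight of ten from -1.6 kcal/mol to -1.2 kcal/mol; this step is among those counted and lies inside that span. As to a further step of the class, the reaction energy at ωB97M-V/def2-TZVP is estimated as the one at M06-2X/def2-TZVP less 1.4 kcal/mol, give or take 0.2 kcal/mol (how far that span reaches from its median); what the margin covers is the shift's spread among the counted steps, not the error of either level. On this step -29.2 kcal/mol less 1.4 kcal/mol gives -30.6 kcal/mol, which is the value computed at ωB97M-V/def2-TZVP to the tenth.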